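The bonds to be made and broken are read off the atom labels of `N[C:4]1=[C:1](N)C[C:6](=O)[O:8]1>>N[C:4](=[O:8])[C:1]1(N)C[C:6]1=O`. In this step, as in every member of its class, a carbon-carbon bond forms, a carbon-oxygen bond breaks, a carbon-oxygen single bond becomes a double bond and a carbon-carbon double bond becomes a single bond; the members are steps that start from one molecule, all from a public data set and recomputed here. Membership goes by the changing bonds and by which of them share an atom, not by what else the molecule bears; the largest member has 10 non-hydrogen atoms. The reactant is a five-membered cyclic ester: its ring runs from O8 through C4 and C1 to a methylene carbon, then on to C6 and back to O8. C4 and C1 are joined by the ring's double bond, and each of the two carries an amino group. C6 is the carbonyl carbon of the ester group, with O8 as its ring oxygen. The bond to be made is C6-C1, between the carbonyl carbon and the ring carbon on the far side of the methylene group. C6-O8 breaks, which opens the ester link. C4-O8 rises to a double bond, and C4-C1 drops to a single bond. At the saddle point the reacting atoms C6, C1, C4 and O8 form a ring of four atoms. The product is a cyclopropanone: C6-C1 closes a three-membered ring with the methylene carbon, in which C6 is the ketone carbon and C1 bears its amino group and an amide group, whose carbon is C4 and whose carbonyl oxygen is O8.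

Barriers from the minimum at the reactant end of the path, in electronic energy, in the gas phase, on geometries optimised at B3LYP-D3(BJ)/def2-SVP. From B3LYP-D3(BJ)/def2-SVP to ωB97M-V/def2-TZVP this step's barrier goes from 40.3 kcal/mol to 42.7 kcal/mol: by +2.4 kcal/mol. The class's own record, 82 steps computed alike: a median move of +1.4 kcal/mol, eight of ten from -0.2 kcal/mol to +2.8 kcal/mol: this step lies inside that span. The class moves by +1.4 kcal/mol in the median, by less than its allowance; on a single step the median may help or not; for a next step computed alike expect the barrier at ωB97M-V/def2-TZVP within 1.6 kcal/mol of its barrier at B3LYP-D3(BJ)/def2-SVP plus the class's median: the sum lay that near in eight of ten or more of the steps counted. Taken as it is, this step's barrier at B3LYP-D3(BJ)/def2-SVP misses the one at ωB97M-V/def2-TZVP by 2.4 kcal/mol; adding the median gives 41.7 kcal/mol and leaves 1.0 kcal/mol: within the allowance. This step belongs to the 82 steps counted.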